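`C[CH:7](O)/[C:6](N)=[C:9](/O)[NH2:5]>>[H]/[N:5]=[C:9](O)/[C:6](N)=[C:7](/C)O.[H][H]` Of the bonds that form or break in this loss of dihydrogen, which has come furthest at the transition state: the bond from the alcohol-bearing carbon to its hydrogen, the bond from the amino nitrogen to its hydrogen, or the bond between the two hydrogens? As drawn, the reactant `C[CH:7](O)/[C:6](N)=[C:9](/O)[NH2:5]` is an enediamine with a hydroxyl group on one alkene carbon and a hydroxyethyl group on the other. It gives the imine-bearing enol `[H]/[N:5]=[C:9](O)/[C:6](N)=[C:7](/C)O` and dihydrogen `[H][H]`. H7-H5 forms, while C7-H7 and N5-H5 break. In the calculation, at the product end of the path the product molecules lie side by side in one complex.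

Reactant end of the path, transition state, product end: in that order, the Wiberg orders (IAO basis, at B3LYP-D3(BJ)/def2-SVP) of the bonds that change: H7-H5 0.00, 0.45, 0.99; C7-H7 0.93, 0.30, 0.00; N5-H5 0.87, 0.45, 0.01; C7-C6 0.99, 1.32, 1.52; C9-C6 1.65, 1.28, 1.11; C9-N5 1.10, 1.43, 1.65. C7-H7 joins the carbinol carbon, which also bears the methyl and hydroxyl groups, to its only hydrogen, and at the transition state C7-H7, which breaks, has gone through 68% of its change in bond order, the most among the bonds that form or break, and H7-H5, which forms, through 46%, the least. In the mode that belongs to the single imaginary frequency of 1606i cm-1 at the transition state, H7-H5 and N5-H5 have the largest shares of the stretching of the three forming and breaking bonds: 44% and 39%.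

Atom by atom, the IAO charge, at B3LYP-D3(BJ)/def2-SVP, in e at the reactant end of the path, the transition state, the product end: H7 0.10, -0.17, -0.02; C7 0.10, 0.22, 0.29; C6 -0.01, -0.01, -0.07; C9 0.24, 0.32, 0.34; N5 -0.54, -0.47, -0.53; H5 0.27, 0.14, 0.01. H7 is the hydrogen drawn on the carbinol carbon, and H5 of the amino group meets it across the ring of six reacting atoms; H7 is more negative at the transition state than at either end of the path: by 0.27 e than at the reactant end, by 0.15 e than at the product end. C7 stands next to the amino-substituted alkene carbon C6, and the largest shift toward positive charge among the named atoms on the way to the transition state is C7's: 0.12 e. Reactant end of the path, transition state, product end: in that order, the sum of the Wiberg orders of the changing bonds that end at one atom: H7 (H7-H5 and C7-H7): 0.93, 0.75, 0.99, the transition state's the lowest of the three; C7 (C7-H7 and C7-C6): 1.92, 1.62, 1.52, the transition state's neither the lowest nor the highest of the three by as much as 0.10. Lowest at the transition state, by 0.10 or more against both ends, in 95, neither lowest nor highest by that much in 5, highest in 0: that is how the sum of the orders of an atom's changing bonds stands in every 100 named atoms, in the steps computed for this set as this one was, that have two or more such bonds and are more negative at the transition state than at either end of the path; H7 is among the 95 with the lowest sum at the transition state. For this expulsion of dihydrogen from C7 and N5 the computed path has a 62.7 kcal/mol barrier in electronic energy above the minimum at the reactant end of the path at ωB97M-V/def2-TZVP//B3LYP-D3(BJ)/def2-SVP in the gas phase.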